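The groups on and next to the reacting atoms can be read from the reaction as drawn: `C1C[C:4](=[CH2:1])[C:2]1=[CH2:9].COC(=O)[CH:6]=[CH2:3]>>COC(=O)[C@H:6]1[CH2:1][C:4]2=[C:2](CC2)[CH2:9][CH2:3]1`. As drawn, from left to right, this step is a Diels-Alder reaction. One partner is a cyclobutane ring in which two neighbouring ring carbons, C2 and C4, each carry an exocyclic methylene group: C9 is the methylene end on C2, and C1 is the methylene end on C4. The other two ring atoms are plain methylene carbons and stand outside the bonds that change. The diene is therefore the chain C1, C4, C2, C9, held by the ring with its two inner atoms directly bonded, and its two ends bear no substituent. The other partner is an alkene with a methyl ester group: C6 carries the ester group and one hydrogen, while C3 is an unsubstituted methylene end. Two bonds form, C9-C3 and C1-C6, so the methylene end on C2 joins the unsubstituted alkene carbon, and the methylene end on C4 joins the carbon bearing the ester group. C2-C4 rises to a double bond, while C9-C2, C4-C1 and C3-C6 each drop to a single bond. The transition state is endo, with the ester carbonyl group s-cis to the C3-C6 double bond, and at the saddle point the reacting atoms form a ring of six atoms. The product has a new six-membered carbon ring fused to the four-membered ring, whose shared edge is now the C2-C4 double bond, and C6 is a stereocentre bearing the ester group. Both barriers are electronic energies in the gas phase, counted from the separated molecules, on geometries from B3LYP-D3(BJ)/def2-SVP. At M06-2X/def2-TZVP this step's barrier is 14.3 kcal/mol, at ωB97M-V/def2-TZVP 15.9 kcal/mol: a move by +1.6 kcal/mol. Eight of ten of the 3,831 steps of its class computed alike show a move between -0.2 kcal/mol and +1.2 kcal/mol, with a median of +0.7 kcal/mol: this step lies over the upper end of that span. The barrier at M06-2X/def2-TZVP with the class's median added came within 0.9 kcal/mol of the barrier at ωB97M-V/def2-TZVP in eight of ten or more of these steps: allow for as much on a next step of the class. On this step itself 14.3 kcal/mol with the median added gives 15.0 kcal/mol, 0.9 kcal/mol from the 15.9 kcal/mol at ωB97M-V/def2-TZVP: within that allowance.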